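In the structures of `CC(=O)[N-:6]/[N+:9](C)=[N:1]/C.CC(=O)O[CH:8]=[CH2:2]>>CC(=O)O[C@H:8]1[N:6](C(C)=O)[N:9](C)[N:1](C)[CH2:2]1`, an acetyl group sits on N6, methyl groups sit on N9 and N1, and an acetoxy group sits on C8, while C2 is a terminal methylene carbon. The step drawn here, read from left to right, is a 1,3-dipolar cycloaddition of an azimine to an alkene. The azimine `C/[N:1]=[N+:9](\C)[N-:6]C(C)=O` is an open chain of three nitrogen atoms, N6, N9 and N1, with a formal negative charge on N6, a formal positive charge on N9, and a double bond drawn between N9 and N1. The alkene `[CH2:2]=[CH:8]OC(C)=O` has its double bond between C8 and C2; C8 bears one hydrogen and C2 bears two. The product `CC(=O)O[C@@H:8]1[CH2:2][N:1](C)[N:9](C)[N:6]1C(C)=O` is a saturated five-membered ring of three nitrogen atoms and two carbon atoms, and it carries no formal charge. On the product side, N1-C2 and N6-C8 are the two new bonds, and each end nitrogen of the azimine now holds one former alkene carbon. N1-N9 drops to a single bond, and C2-C8 drops to a single bond. No bond breaks in the drawing. C8 is a stereocentre in the product, drawn with one configuration. One set of geometries, optimised at B3LYP-D3(BJ)/def2-SVP, serves both levels; the energies are electronic, in the gas phase; each reaction energy is taken between the separate, relaxed molecules of the two sides. At B3LYP-D3(BJ)/def2-SVP this step's reaction energy is -51.5 kcal/mol; at ωB97M-V/def2-TZVP it is -54.3 kcal/mol, a shift of -2.8 kcal/mol. Among the 232 steps counted for this class, the shift has a median of -1.5 kcal/mol, eight of ten from -2.9 kcal/mol to -0.2 kcal/mol; this step, one of those counted, lies inside that span. Given a further step of the class, the estimate of the reaction energy at ωB97M-V/def2-TZVP is the value at B3LYP-D3(BJ)/def2-SVP less 1.5 kcal/mol, give or take 1.4 kcal/mol, that span's farthest reach from its median; the margin is on the shift between the two levels alone, not on how accurate either level is. On this step: -51.5 kcal/mol less 1.5 kcal/mol gives -53.0 kcal/mol, against -54.3 kcal/mol at ωB97M-V/def2-TZVP; 1.3 kcal/mol apart, inside the margin.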